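Look at what surrounds the reacting atoms in `c1(C(F)(F)F)cc(NC(=O)C2CC[N:8](CC2)C/C=C/c2ccccc2)ccc1.[CH2:2]([Cl:9])C(=O)NC>>CNC(=O)[CH2:2][N@+:8]1(C/C=C/c2ccccc2)CC[C@H](C(=O)Nc2cccc(C(F)(F)F)c2)CC1.[Cl-:9]`. In the substrate, N8 sits in a ring and bears two ring carbons and a chain that ends in a phenyl ring. In the chloroacetamide, C2 is a methylene carbon between Cl9 and the carbonyl carbon of an amide.

Which bonds have to change? N8-C2 forms and C2-Cl9 breaks. In the product N8 carries a formal positive charge and four bonds to carbon, and Cl9 is a chloride ion. The step is a substitution of halide by a tertiary amine.

What would one expect from these structures? The forecaster reasoned that making separate charges from two neutral partners should be costly. It thought that the amide carbonyl beside C2 should ease the attack by mixing with the breaking bond. The forecaster judged that binding between the partners would be partly lost, and that this would add to the barrier. The forecaster pictured a charge-separated transition state with the carbon-chlorine bond stretched and the nitrogen-carbon bond fairly advanced.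

How far apart do the reacting atoms stand at the transition state? For scale, the computation yields C2-Cl9 measuring 1.80 Å at the reactant end of the path and N8-C2 at 1.50 Å at the path's end. The optimised saddle point shows N8-C2 of length 2.09 Å and C2-Cl9 at 2.31 Å at the saddle. The three atoms around C2 stand with N8-C2-Cl9 at 161° at the saddle point. The blind guess of 2.02 Å for N8-C2 at the transition state ended up 0.07 Å too short. For the breaking bond, the forecast of 2.38 Å for C2-Cl9 ended up 0.07 Å too long.

What bonding do these distances carry? Charges and Wiberg bond orders were taken from GFN2-xTB. The same structure carries a bond order of 0.34 for N8-C2 in the transition structure and a bond order of 0.52 for C2-Cl9.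

How high does the barrier lie? The neural network potential OrbMol v2 supplied energies and coordinates. The measure is gas-phase electronic energy, from the two partners' complex, where nothing else is named. For this step the computation gives a barrier of 33.7 kcal/mol. The blind guess of 22.0 kcal/mol for the barrier came out 11.7 kcal/mol too low. One initial conformer lies behind the barrier. The potential approximates ωB97M-V/def2-TZVPD.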